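`C[CH:4]1[CH2:8][C:9](=O)[CH:2]1N`

Two ring bonds have to go: C2-C9 breaks, and C4-C8 breaks. The other two ring bonds stay and change character: C2-C4 rises to a double bond, and C8-C9 rises to a double bond. The starting material is `C[CH:4]1[CH2:8][C:9](=O)[CH:2]1N`, a four-membered carbon ring. C9 is the carbonyl carbon, C8 is the methylene carbon next to it, C4 bears the methyl group, and C2 bears the amino group. C2 is joined to both C9 and C4, and C8 is joined to both C9 and C4. Cutting the ring at two opposite edges therefore leaves two fragments of two ring carbons apiece. C2 and C4 leave as the alkene carbons of `C/[CH:4]=[CH:2]\N`, where the amino group and the methyl group remain on their original carbons. C8 and C9 leave with the carbonyl oxygen as `[CH2:8]=[C:9]=O`, in which C9 holds two double bonds, one to oxygen and one to C8. At the saddle point the reacting atoms C2, C4, C8 and C9 form a ring of four atoms.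

The saddle point and the minima on both sides of it were optimised at B3LYP-D3(BJ)/def2-SVP in the gas phase. Three further levels were then applied as single points on those same geometries. A word on conventions is needed here: unless something else is named, an energy here is an electronic energy at B3LYP-D3(BJ)/def2-SVP in the gas phase, and a barrier is counted from the minimum at the reactant end of the path.

How high is the climb to this saddle point, and by how much does the number move when the level is exchanged while the geometries stay fixed? The shifts come ahead of the barriers, and the levels are taken by name, starting with the one that shares the basis set of the optimisation. According to the calculation, going from B3LYP-D3(BJ)/def2-SVP to B3LYP/def2-SVP//B3LYP-D3(BJ)/def2-SVP, in electronic energy in the gas phase, moves the barrier, counted from the minimum at the reactant end of the path, by 0.7 kcal/mol, which counts as about the same. Next in the series, going from B3LYP-D3(BJ)/def2-SVP to M06-2X/def2-TZVP//B3LYP-D3(BJ)/def2-SVP, in electronic energy in the gas phase, raises the barrier, counted from the minimum at the reactant end of the path, by 3.4 kcal/mol. For the remaining level, going from B3LYP-D3(BJ)/def2-SVP to ωB97M-V/def2-TZVP//B3LYP-D3(BJ)/def2-SVP, in electronic energy in the gas phase, raises the barrier, counted from the minimum at the reactant end of the path, by 5.1 kcal/mol.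

What do the barriers themselves amount to, in the same order of levels? The calculation finds that, on the geometries optimised at B3LYP-D3(BJ)/def2-SVP, the saddle point's and those of the minima on both sides, the barrier in electronic energy above the minimum at the reactant end of the path in the gas phase comes to 43.4 kcal/mol at B3LYP-D3(BJ)/def2-SVP, 44.1 kcal/mol at B3LYP/def2-SVP, 46.8 kcal/mol at M06-2X/def2-TZVP and 48.5 kcal/mol at ωB97M-V/def2-TZVP.

What does the ring opening cost between the two end minima? The calculation gives a reaction energy of 16.2 kcal/mol in electronic energy between the minima at the two ends of the path at B3LYP-D3(BJ)/def2-SVP in the gas phase. Then comes a reaction energy of 15.0 kcal/mol in electronic energy between the minima at the two ends of the path at B3LYP/def2-SVP//B3LYP-D3(BJ)/def2-SVP in the gas phase. The third level yields a reaction energy of 16.1 kcal/mol in electronic energy between the minima at the two ends of the path at M06-2X/def2-TZVP//B3LYP-D3(BJ)/def2-SVP in the gas phase. The series closes with a reaction energy of 18.7 kcal/mol in electronic energy between the minima at the two ends of the path at ωB97M-V/def2-TZVP//B3LYP-D3(BJ)/def2-SVP in the gas phase.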